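How far does the barrier of a step like this one depend on the kind of calculation behind it, and what should I allow for on the next such step?

Start with what sits on the reacting atoms in the reaction as drawn: `[BH3-:3][NH3+:4].COC(=O)CC[C:8](C)=[O:1]>>[BH2:3][NH2:4].COC(=O)CC[C@H:8](C)[OH:1]`. The step drawn here, read from left to right, is a transfer of two hydrogens from an amine borane to a carbonyl group.

In the amine borane `[BH3-:3][NH3+:4]`, B3 is bonded to N4. B3 carries three hydrogens and a formal negative charge, and N4 carries three hydrogens and a formal positive charge. One hydrogen on each atom moves: call them H3 on B3 and H4 on N4. The second molecule, `COC(=O)CC[C:8](C)=[O:1]`, has its reacting carbonyl group at C8. C8 is double-bonded to O1 and also carries a methyl group and a chain of two methylene groups, and that chain ends in a methyl ester group. C8 bears no hydrogen as drawn, and neither does O1.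

Now take the bonds one pair at a time. B3-H3 breaks and H3-C8 forms: the hydrogen on boron ends up on the carbonyl carbon. H4-N4 breaks and H4-O1 forms: the hydrogen on nitrogen ends up on the carbonyl oxygen. Each hydrogen therefore goes to a different atom of the carbonyl group, and C8-O1 drops to a single bond. Boron and nitrogen stay joined to each other, and the methyl group, the chain and the ester group take part in none of these changes.

What is new in the alcohol `COC(=O)CC[C@H:8](C)[OH:1]` is a hydroxyl group on O1 and a stereocentre at C8, drawn as one configuration. Beside it stands `[BH2:3][NH2:4]`, where B3 and N4 each bear two hydrogens and the formal charges are gone.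

The geometries come from B3LYP-D3(BJ)/def2-SVP; the barriers, electronic energies in the gas phase, count from the complex of the two partners. The barriers here count from the complex to which the two molecules first bind: at B3LYP-D3(BJ)/def2-SVP it lies 18.0 kcal/mol below them, and from them the barrier would read -2.8 kcal/mol, a negative number. Keep basis-set superposition in mind: with a double-zeta basis, partners that sit close use each other's basis functions, so the complex and the saddle point both come out a few kcal/mol too low relative to the separated molecules. From B3LYP-D3(BJ)/def2-SVP to B3LYP-D3(BJ)/def2-TZVP this step's barrier goes from 15.2 kcal/mol to 16.3 kcal/mol: by +1.1 kcal/mol. For that change the class's median is +1.4 kcal/mol over 155 steps computed alike; eight of ten lie between +0.7 kcal/mol and +1.9 kcal/mol; this step lies inside that span. For a next step of this class computed alike: add the class's median to the barrier at B3LYP-D3(BJ)/def2-SVP and allow for 0.7 kcal/mol: in eight of ten or more of these steps the sum lay that near the barrier at B3LYP-D3(BJ)/def2-TZVP. On this step itself 15.2 kcal/mol with the median added gives 16.6 kcal/mol, 0.3 kcal/mol from the 16.3 kcal/mol at B3LYP-D3(BJ)/def2-TZVP: within that allowance; taken as it is, the barrier at B3LYP-D3(BJ)/def2-SVP misses that at B3LYP-D3(BJ)/def2-TZVP by 1.1 kcal/mol; this step is itself among the 155 steps counted.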